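`COC(=O)[C:3]1=[C:5](c2ncco2)[N:8](C)[C:7](=[O:2])[C:9]1=[O:10]>>COC(=O)[C:3](/[C:5](c1ncco1)=[N:8]/C)=[C:9]=[O:10].[C-:7]#[O+:2]`

`COC(=O)[C:3]1=[C:5](C(F)(F)F)[N:8](C)[C:7](=[O:2])[C:9]1=O>>COC(=O)[C:3](/[C:5](C(F)(F)F)=[N:8]/C)=[C:9]=O.[C-:7]#[O+:2]`

Read from left to right, both reactions drawn here are of one class: each is a loss of carbon monoxide from a pyrrole-2,3-dione to an imidoylketene.

Same in both reactions: the ring, and everything on it apart from one group. Each reactant is a five-membered ring of one nitrogen and four carbons. Going round, the ring atoms are C3, C5, N8, C7 and C9, and C9 closes back onto C3. C3-C5 is the ring double bond. C3 carries a methyl ester and N8 carries a methyl group. C7 is an amide carbonyl carbon with O2 on it, and C9 is a ketone carbonyl carbon right next to it.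

Two bonds break, N8-C7 and C7-C9, and no new bond forms between atoms that were apart. C7 leaves the ring with O2 still on it as carbon monoxide, the other product of both reactions. What remains opens into a chain. C7-O2 rises to a triple bond, N8-C5 rises to a double bond, C3-C5 drops to a single bond, and C9-C3 rises to a double bond, so C3, C9 and the oxygen on C9 make up a ketene.

The one changed group sits on C5. In the oxazol-2-yl member it is an oxazole ring, bound through the carbon between its oxygen and nitrogen. In the trifluoromethyl member it is a carbon bearing three fluorines. C5 is at neither end of a breaking bond, but both of its ring bonds change order, and it is bonded directly to N8, an end of the N8-C7 bond. In each imidoylketene product the changed group stays on C5, now the imine carbon.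

Two barriers that lie 1.0 kcal/mol or less apart count as too close to call; for either member a barrier is the height above the reactant at its lowest located minimum; the numbers compared are electronic energies at B3LYP-D3(BJ)/def2-SVP; the energies in both media rest on the geometries optimised in the gas phase. In the gas phase the calculation gives 44.2 kcal/mol for the oxazol-2-yl member and 43.3 kcal/mol for the trifluoromethyl member; with 0.9 kcal/mol between the two, the barriers are too close to call. In a conductor-like polarizable continuum model of acetonitrile one finds a barrier of 49.1 kcal/mol for the oxazol-2-yl member and of 47.0 kcal/mol for the trifluoromethyl member: the two lie 2.1 kcal/mol apart, and the trifluoromethyl member has the lower barrier. From the gas phase to the conductor-like model of acetonitrile the oxazol-2-yl member's barrier moves by +4.9 kcal/mol and the trifluoromethyl member's by +3.7 kcal/mol; the gap, the trifluoromethyl member's barrier less the oxazol-2-yl member's, goes from -0.9 kcal/mol to -2.1 kcal/mol: a move of 1.2 kcal/mol. For the 202 pairs counted in this class, which 139 reactions make up, the median size of a barrier's move is 5.0 kcal/mol, that of a gap's move 0.7 kcal/mol; 1.6 kcal/mol or less holds for eight of ten gaps; where the gap is called in the gas phase, in 139 pairs, the order holds in the conductor-like model of acetonitrile in 125, turns in none and is too close to call in 14; this pair is one of those counted. Where a further pair of the class comes in, the gap in the conductor-like model of acetonitrile is usually found within 1.6 kcal/mol of the gap in the gas phase; a barrier by itself moves by 5.0 kcal/mol in the median, at least twice as far as a gap (0.7 kcal/mol); how true the continuum model is lies outside these numbers. This pair's own move of the gap, 1.2 kcal/mol, lies within the 1.6 kcal/mol of eight in ten; and an order that cannot be called in the gas phase is called in the conductor-like model of acetonitrile: the lower barrier is the trifluoromethyl member's.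

How often such an estimate holds was counted on some computed cases of the class; for further cases it may hold less often.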